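`C1CC1[C:9]1=[CH:8][C@@H:2]2CC[C@H:4]1[C:3]2=[O:7]`

Note to self on the loss of carbon monoxide from this bridged ketone.

C2-C3 and C4-C3 have to break, and no new bond between separate atoms forms. In `[O:7]=[C:3]1[C@@H:4]2CC[C@H:2]1[CH:8]=[C:9]2C1CC1`, C3 is a one-atom bridge across a six-membered ring, joining C2 and C4, and it carries O7 as a ketone. On the other side of that ring, C2 and C4 are linked by two methylene groups, and the third link runs through C8 and C9, with the cyclopropyl group on C9. Once C3 has left with O7, C3-O7 rises to a triple bond, giving `[C-]#[O+]`. The ring stays behind as the diene `[CH:2]1=[CH:8][C:9](C2CC2)=[CH:4]CC1`: C2-C8 rises to a double bond, C9-C4 rises to a double bond, and C8-C9 drops to a single bond.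

The saddle point and the minima on both sides were optimised at B3LYP-D3(BJ)/def2-SVP. Each other level here is a single point on those geometries. How high is the barrier to losing the bridge at the geometry's own level, and what does each single-point level give for this saddle point?

What follows is electronic energy at B3LYP-D3(BJ)/def2-SVP in the gas phase wherever nothing else is named, with each barrier counted from the reactant at its lowest located minimum. The calculation finds a barrier in electronic energy above the reactant at its lowest located minimum at B3LYP-D3(BJ)/def2-SVP in the gas phase that comes to 34.2 kcal/mol. The first single-point level gives a barrier in electronic energy above the reactant at its lowest located minimum at M06-2X/6-31G(d)//B3LYP-D3(BJ)/def2-SVP in the gas phase that comes to 36.0 kcal/mol. The second has a barrier in electronic energy above the reactant at its lowest located minimum at M06-2X/def2-TZVP//B3LYP-D3(BJ)/def2-SVP in the gas phase that comes to 35.1 kcal/mol.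

Now the two ends of the step, with the ketone on one side and the diene plus carbon monoxide on the other. At the geometry's own level, the step has a reaction energy of 10.8 kcal/mol in electronic energy between the separate, relaxed molecules of the two sides at B3LYP-D3(BJ)/def2-SVP in the gas phase. The first single-point level gives a reaction energy of 10.1 kcal/mol in electronic energy between the separate, relaxed molecules of the two sides at M06-2X/6-31G(d)//B3LYP-D3(BJ)/def2-SVP in the gas phase. The second has a reaction energy of 5.5 kcal/mol in electronic energy between the separate, relaxed molecules of the two sides at M06-2X/def2-TZVP//B3LYP-D3(BJ)/def2-SVP in the gas phase.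

Back to the barrier, and how far each single-point level stands from the geometry's own level, taken in the same order. In electronic energy in the gas phase, the change from B3LYP-D3(BJ)/def2-SVP to M06-2X/6-31G(d)//B3LYP-D3(BJ)/def2-SVP raises the barrier, counted from the reactant at its lowest located minimum, by 1.8 kcal/mol. For the second single-point level, in electronic energy in the gas phase, the change from B3LYP-D3(BJ)/def2-SVP to M06-2X/def2-TZVP//B3LYP-D3(BJ)/def2-SVP moves the barrier, counted from the reactant at its lowest located minimum, by 0.9 kcal/mol, which counts as about the same.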